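To the forecaster, the first thought on seeing `C=[C:4](O)[CH:1](C)[N:9]=[CH2:6]` was that this would be a cyclic fragmentation in which one hydrogen changes carbons while the skeleton splits. The drawn structures fix the events. H6 sits on the terminal imine carbon C6. C6 is double-bonded to N9, N9 is bonded to C1, and C1 carries a methyl group and the enol carbon C4, which bears the hydroxyl group. C4-H6 forms, C6-H6 breaks, and C1-C4 breaks. The fragments are the enol `C=[CH:4]O` and the dipole `[CH-:6]=[N+:9]=[CH:1]C`, drawn with a formal negative charge on C6 and a formal positive charge on N9. The reacting atoms C4, C1, N9, C6 and H6 make up a ring of five atoms.

The forecaster reasoned that so small a ring would force the hydrogen to bridge C6 and C4 at an awkward angle while the carbon-carbon bond stretches. It reasoned that this should make the transfer costlier than a relaxed hydrogen transfer would be. The forecaster judged the dipolar fragment to be a high-energy species, and it concluded that the saddle point should therefore lie toward the product side. The methyl and hydroxyl groups were expected to help somewhat, but the forecaster thought that they would not offset these costs. It therefore expected a very high barrier, with the carbon-carbon bond stretched a long way toward cleavage and the bond from C6 to the hydrogen clearly lengthened.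

The geometry comes before the energy. The starting minimum has a C6-H6 distance of 1.11 Å at the reactant end of the path and a C1-C4 distance of 1.51 Å. The saddle point found by the calculation shows C4-H6 at 1.25 Å and C6-H6 at 1.59 Å and C1-C4 at 2.08 Å at the transition state. For the electronic side of the picture, the charges are IAO charges and the bond orders are of Wiberg's kind, in the IAO basis, at B3LYP-D3(BJ)/def2-SVP. The calculation gives C4-H6 with a bond order of 0.62 at the transition state, C6-H6 with a bond order of 0.31 and C1-C4 with a bond order of 0.42. The bond between C1 and nitrogen appears as C1-N9 with a bond order of 1.30. As for the hydrogen transfer, along the path C4-H6 and C6-H6 change together, and on average the three forming and breaking bonds stand at 64% of their change in bond order at the transition state. As for the course of the reaction, the path has a single stage.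

The question of height remains, and what follows is electronic energy at ωB97M-V/def2-TZVP on geometries from B3LYP-D3(BJ)/def2-SVP in the gas phase wherever nothing else is named, with each barrier counted from the minimum at the reactant end of the path. The calculation gives a barrier of 78.5 kcal/mol in electronic energy above the minimum at the reactant end of the path at ωB97M-V/def2-TZVP//B3LYP-D3(BJ)/def2-SVP in the gas phase. The fragmentation itself comes with a reaction energy of 49.0 kcal/mol in electronic energy between the minima at the two ends of the path at ωB97M-V/def2-TZVP//B3LYP-D3(BJ)/def2-SVP in the gas phase.

The guesses can now be taken one at a time. On the height, the blind forecast of 72.0 kcal/mol for the barrier in electronic energy above the minimum at the reactant end of the path at ωB97M-V/def2-TZVP//B3LYP-D3(BJ)/def2-SVP in the gas phase came out 6.5 kcal/mol too low. On the hydrogen's old bond, the blind forecast of 1.45 Å for C6-H6 at the transition state came out 0.14 Å too short, which counts as a hit. On the skeletal bond, the forecast of 2.15 Å for C1-C4 came out 0.07 Å too long, which counts as a hit. On the placement of the saddle point, the blind forecast that the transition state would be late holds: this is a late transition state.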